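The forecaster's first thought goes to the two hydrogens that must travel, and here is the board it looks at: `Fc1ccccc1[CH2:6][OH:9].C/[CH:5]=[N:1]/C>>Fc1ccccc1[CH:6]=[O:9].C[CH2:5][NH:1]C`. As drawn, from left to right, this step is an uncatalysed transfer of two hydrogens from an alcohol to an imine. Partner A is `[OH:9][CH2:6]c1ccccc1F`, which bears H9, C6, H6 and O9, and partner B is `C/[CH:5]=[N:1]/C`, which bears N1 and C5.

Let us read the drawing together, slowly. H6 leaves C6 and ends on C5, and H9 leaves O9 and ends on N1. So H6-C5 and H9-N1 form, and H6-C6 and O9-H9 break. C6-O9 gains double-bond character, and C5-N1 drops to a single bond. No bond of the ring with its fluorine changes in the drawing.

The forecaster reasoned that both hydrogens would move in one concerted motion, with no catalyst to organize it. It argued that H6 would have to leave a saturated carbon with only a modest push from the oxygen. It thought that C5 would be only a weak acceptor. It judged that those two demands would fix the height of the barrier. It expected the step to be close to thermoneutral, and it inferred that the transition state should sit roughly midway along the path. The forecaster pictured the transfer of H6 as the main event. It expected H6 to stand nearly equidistant between C6 and C5 at the transition state. The forecaster expected H9 to trail behind, because the O9-H9 bond would be strong and would only need to loosen as O9 gained carbonyl character. It expected that bond to be stretched but still largely intact. It concluded that these two pictures would point to a central transition state.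

Now we turn to the saddle point itself. The calculation locates it with a single imaginary frequency of 952i cm-1, and along the path the bonds change in one stage.

We walk around the four bonds in turn. Our yardstick for the bond on C5 is H6-C5 measuring 1.12 Å at the product end of the path. The optimised structure has H6-C5 measuring 1.55 Å at the transition state. The forecast of 1.40 Å for H6-C5 is 0.15 Å shorter than the calculated value.

Across the board at the oxygen, we start from O9-H9 measuring 0.99 Å at the reactant end of the path. The optimised structure then shows O9-H9 measuring 1.40 Å at the transition state. The forecast of 1.20 Å for O9-H9 is 0.20 Å shorter than the calculated value.

The remaining two distances we write up are H6-C6 measuring 1.26 Å and H9-N1 measuring 1.13 Å. Beside them go their reference values, H6-C6 measuring 1.11 Å at the reactant end of the path and H9-N1 measuring 1.02 Å at the product end of the path.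

We now need a measure beyond distance, and charges are IAO charges and bond orders are Wiberg bond orders in the IAO basis, at B3LYP-D3(BJ)/def2-SVP. On the side of the forming bonds, the bond order of H6-C5 at the transition state, 0.30, is smaller than that of H9-N1, 0.62. On the side of the breaking bonds, the bond order of O9-H9 at the transition state, 0.27, is smaller than that of H6-C6, 0.61. The two bonds between heavy atoms stand at a C6-O9 bond order of 1.28 at the transition state and a C5-N1 bond order of 1.43.

Put on a common scale, H6-C5 has covered 32% of the way to its product bond order, and H9-N1 has covered 63% of the way to its product bond order. For the two bonds that break, H6-C6 has covered 35% of the way to its product bond order, and O9-H9 has covered 65% of the way to its product bond order. The forecast that H9 would trail behind, with O9-H9 still largely intact, does not hold: H9 is ahead of H6. On average the four forming and breaking bonds stand at 49% of their change in bond order. The blind forecast that the transition state would be central holds: this is a central transition state.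

Next we ask what happens to the charge between the two molecules. Partner A has taken up 0.08 e of charge at the transition state, and partner B has given up 0.08 e of charge at the transition state. Atom by atom, we can set C6 with a charge of -0.03 e at the reactant end of the path beside C6 with a charge of 0.07 e at the transition state.

We turn to energies: unless something else is named, an energy here is an electronic energy at ωB97M-V/def2-TZVP on geometries from B3LYP-D3(BJ)/def2-SVP in the gas phase, and a barrier is counted from the complex of the two partners. Bending the partners into their shapes at the saddle point is one cost, and the electronic distortion energy of partner A at B3LYP-D3(BJ)/def2-SVP in the gas phase, 63.8 kcal/mol, is larger than that of partner B, 9.9 kcal/mol. Against that cost stands an electronic interaction energy of -58.1 kcal/mol between the two distorted partners at the transition state at B3LYP-D3(BJ)/def2-SVP in the gas phase. For the step from end to end we have a reaction energy in electronic energy between the minima at the two ends of the path at ωB97M-V/def2-TZVP//B3LYP-D3(BJ)/def2-SVP in the gas phase that comes to 1.0 kcal/mol.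

What remains on the board is the climb: the barrier in electronic energy above the complex of the two partners in the gas phase, always with the saddle point and the minima on both sides as optimised at B3LYP-D3(BJ)/def2-SVP, comes to 31.3 kcal/mol at B3LYP-D3(BJ)/def2-SVP, 32.2 kcal/mol at B3LYP-D3(BJ)/def2-TZVP, 29.7 kcal/mol at PBE0-D3(BJ)/def2-SVP, 35.5 kcal/mol at ωB97X-D/def2-TZVP and 37.0 kcal/mol at ωB97M-V/def2-TZVP. The blind forecast of 38.0 kcal/mol for the barrier in electronic energy above the complex of the two partners at ωB97M-V/def2-TZVP//B3LYP-D3(BJ)/def2-SVP in the gas phase lies 1.0 kcal/mol over the calculated value and counts as a hit.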